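`CCC(=O)[C:9]1=[CH:2][O:8][C:5]1(C)C>>CCC(=O)[C:9]([CH:2]=[O:8])=[C:5](C)C`

`C[C:5]1(C)[O:8][CH:2]=[C:9]1c1ccccc1>>C[C:5](C)=[C:9](c1ccccc1)[CH:2]=[O:8]`

As drawn, from left to right, either reaction is a four-electron ring opening of a 2H-oxete.

Both the propanoyl member and the phenyl member start from the same four-membered ring, built from C9, C2, O8 and C5. C5 carries two methyl groups, C2 carries one hydrogen, O8 is the ring oxygen, and C2-C9 is the ring's double bond. The same thing happens to this ring in both reactions. O8-C5 breaks and the ring opens; no new bond forms between atoms that were apart. The remaining ring bonds shift: O8-C2 rises to a double bond, C9-C5 rises to a double bond, and C2-C9 drops to a single bond.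

One group is changed, and it sits on C9. In the propanoyl member, C9 carries a ketone side chain, attached through its carbonyl carbon; in the phenyl member, C9 carries a phenyl ring, attached directly. C9 neither gains nor loses a neighbour in the drawing, and it stands next to C5, which loses O8. Each product is an open-chain aldehyde at C2 with a carbon-carbon double bond between C9 and C5, and C5 keeps its two methyl groups. The propanoyl member's product keeps its ketone on C9, and the phenyl member's product keeps its phenyl ring there.

Gaps of 1.0 kcal/mol or less are left uncalled; either member's barrier starts from the reactant at its lowest located minimum; the energies at both levels rest on the geometries optimised at B3LYP-D3(BJ)/def2-SVP; every barrier below is an electronic energy in the gas phase. The barriers at B3LYP/def2-SVP are 20.7 kcal/mol for the propanoyl member and 25.4 kcal/mol for the phenyl member; the gap is 4.7 kcal/mol, and the lower barrier is the propanoyl member's. At B3LYP-D3(BJ)/def2-SVP the calculation gives 19.7 kcal/mol for the propanoyl member and 24.5 kcal/mol for the phenyl member; the propanoyl member's is the lower by 4.8 kcal/mol. Set against B3LYP/def2-SVP, B3LYP-D3(BJ)/def2-SVP moves the propanoyl member's barrier by -1.0 kcal/mol and the phenyl member's by -0.9 kcal/mol; the gap between the two, counted as the phenyl member's barrier less the propanoyl member's, changes from +4.7 kcal/mol to +4.8 kcal/mol, by 0.1 kcal/mol. Among 368 counted pairs that 264 reactions of the class form, the sizes of the moves have these medians: 0.5 kcal/mol for a barrier, 0.2 kcal/mol for a gap; for eight of ten gaps the move is 0.4 kcal/mol or less; where the gap is called at B3LYP/def2-SVP, in 294 pairs, the order holds at B3LYP-D3(BJ)/def2-SVP in 290, turns in none and is too close to call in 4; this pair is one of those counted. Should a further pair of this class come up, the gap at B3LYP/def2-SVP carries over to B3LYP-D3(BJ)/def2-SVP as it is, within 0.4 kcal/mol in eight cases of ten; against a gap's 0.2 kcal/mol, a barrier's own median move is 0.5 kcal/mol: twice as much or more; none of these numbers says how accurate either level is. This pair's gap moves by 0.1 kcal/mol, within the 0.4 kcal/mol that eight of ten keep; the pair's order holds: the propanoyl member has the lower barrier at B3LYP/def2-SVP and at B3LYP-D3(BJ)/def2-SVP.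

How often such an estimate holds was counted on some computed cases of the class; for further cases it may hold less often.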